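The bonds to account for are read from `[N-:7]=[N+:1]=[O:4].Clc1ccc([C:6]#[CH:2])cc1>>Clc1ccc(-[c:6]2[o:4][n:1][n:7][cH:2]2)cc1`: O4-C6 and N7-C2 are the two that form. As drawn, from left to right, this step is a 1,3-dipolar cycloaddition of nitrous oxide to an alkyne. In `[N-:7]=[N+:1]=[O:4]` the chain runs from O4 through N1 to N7, so its two ends are the atoms that take up the new bonds. In `[CH:2]#[C:6]c1ccc(Cl)cc1` C6 carries the chlorinated benzene ring and C2 carries the hydrogen of the alkyne. As drawn, no bond breaks: O4, N1 and N7 stay linked in a row, C6 stays linked to C2, and the product holds a ring of five atoms. At the transition state the reacting atoms form a ring of five atoms.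

Three questions open the discussion of the energy. How high does the saddle point between these structures stand? From which starting point is that height counted? How far does the number move when the level of theory changes on the same geometries?

Here the level is ωB97M-V/def2-TZVP//B3LYP-D3(BJ)/def2-SVP in the gas phase, energies are told in electronic energy and a barrier is measured from the separated molecules, save where something else is named. The calculation arrives at a barrier that comes to 29.0 kcal/mol above the separated molecules, in electronic energy at ωB97M-V/def2-TZVP//B3LYP-D3(BJ)/def2-SVP in the gas phase.

That zero is one of two. The partners also form a complex, a minimum at the reactant end of the path, and this minimum is a starting point of its own. The same saddle point carries a barrier that comes to 31.5 kcal/mol above the complex of the two partners, in electronic energy at ωB97M-V/def2-TZVP//B3LYP-D3(BJ)/def2-SVP in the gas phase. The distance between the two zeros can also be stated at the level of the optimised geometries. Counted from the complex of the two partners the barrier in electronic energy at B3LYP-D3(BJ)/def2-SVP in the gas phase is 3.9 kcal/mol higher than counted from the separated molecules. The depth of the complex is no sharp number here: in a double-zeta basis close partners borrow each other's basis functions, and that lowers both the complex and the transition state by a few kcal/mol against the separated molecules.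

The remaining question concerns the level of theory, and the structures stay fixed while it changes. Level after level on the same structures (the saddle point and the minima on both sides, from B3LYP-D3(BJ)/def2-SVP), the barrier in electronic energy above the separated molecules in the gas phase reads 23.2 kcal/mol at B3LYP-D3(BJ)/def2-SVP, 21.1 kcal/mol at B3LYP-D3(BJ)/6-31G(d), 26.5 kcal/mol at B3LYP-D3(BJ)/def2-TZVP, 31.6 kcal/mol at ωB97X-D/def2-TZVP and 29.0 kcal/mol at ωB97M-V/def2-TZVP. Set against the geometry's own level, going from B3LYP-D3(BJ)/def2-SVP to B3LYP-D3(BJ)/6-31G(d)//B3LYP-D3(BJ)/def2-SVP, in electronic energy in the gas phase, lowers the barrier, counted from the separated molecules, by 2.1 kcal/mol, and going from B3LYP-D3(BJ)/def2-SVP to B3LYP-D3(BJ)/def2-TZVP//B3LYP-D3(BJ)/def2-SVP, in electronic energy in the gas phase, raises the barrier, counted from the separated molecules, by 3.3 kcal/mol. A third comparison starts from the same reference: going from B3LYP-D3(BJ)/def2-SVP to ωB97X-D/def2-TZVP//B3LYP-D3(BJ)/def2-SVP, in electronic energy in the gas phase, raises the barrier, counted from the separated molecules, by 8.4 kcal/mol.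

The path ends at `Clc1ccc(-[c:6]2[cH:2][n:7][n:1][o:4]2)cc1`, where the new ring bears the chlorinated benzene ring on C6. The step has a reaction energy that comes to -41.9 kcal/mol between the minima at the two ends of the path, in electronic energy at B3LYP-D3(BJ)/def2-SVP in the gas phase. The step shows a reaction energy that comes to -43.5 kcal/mol between the minima at the two ends of the path, in electronic energy at ωB97M-V/def2-TZVP//B3LYP-D3(BJ)/def2-SVP in the gas phase.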